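Take `C[CH:4](C)[CH2:5][CH2:2][OH:9]>>C[C:4](C)=[CH2:5].[O:9]=[CH2:2].[H][H]` and begin with what is bonded to the reacting atoms. C4 bears two methyl groups and the hydrogen H4, C5 and C2 are methylene groups of the chain, and O9 is the oxygen of the hydroxyl group at the chain's end, with H9 on it. Sorted by what happens to the bonds, this step stands with steps that start from one molecule, from two public data sets, recomputed alike, in which likewise a hydrogen-hydrogen bond forms, a carbon-carbon bond breaks, a carbon-hydrogen bond breaks, a hydrogen-oxygen bond breaks, a carbon-carbon single bond becomes a double bond and a carbon-oxygen single bond becomes a double bond. For the class it counts which bonds change and which of them share an atom, nothing else in the molecule; no member has more than 8 non-hydrogen atoms.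

What is the starting material? It is a single neutral molecule, the primary alcohol `C[CH:4](C)[CH2:5][CH2:2][OH:9]`, and C5 links the branching carbon C4 to C2, the carbon that bears the hydroxyl group. What does it give? Three neutral molecules: the alkene isobutene, `[CH2:5]=[C:4](C)C`, then formaldehyde, `[CH2:2]=[O:9]`, and molecular hydrogen, `[H][H]`. Which bonds break? Three of them: C4-H4, C5-C2 and O9-H9. One bond forms, H4-H9, and it joins a hydrogen from carbon C4 to a hydrogen from oxygen O9. C4-C5 rises to a double bond, and C2-O9 rises to a double bond. The chain is cut at C5-C2, so each of the two new double bonds ends up in a molecule of its own. And the reacting atoms at the saddle point? They form a ring of six atoms: H4, C4, C5, C2, O9 and H9.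

Counted from the minimum at the reactant end of the path: electronic energies, gas phase, geometries from B3LYP-D3(BJ)/def2-SVP throughout. This step's barrier reads 81.7 kcal/mol at B3LYP/def2-SVP and 80.2 kcal/mol at B3LYP-D3(BJ)/def2-SVP, a move by -1.5 kcal/mol. Of its class 42 steps are computed alike: for them that move has a median of -1.5 kcal/mol, and eight of ten lie between -1.9 kcal/mol and -1.1 kcal/mol: this step lies inside that span. For a next step of this class computed alike, add the class's median to its barrier at B3LYP/def2-SVP and allow 0.4 kcal/mol either way for the barrier at B3LYP-D3(BJ)/def2-SVP: the sum lay that near in eight of ten or more of the steps counted. If nothing is added, this step's barrier at B3LYP/def2-SVP is 1.5 kcal/mol off the one at B3LYP-D3(BJ)/def2-SVP; once the median is added the distance is 0.0 kcal/mol (the sum: 80.2 kcal/mol): within the allowance. This step belongs to the 42 steps counted. On the same geometries the more reliable ωB97M-V/def2-TZVP gives this step a barrier of 88.9 kcal/mol.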